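I have an azide and an alkyne, and I want to know what happens when the group on the azide is a 4-nitrophenyl group in place of a methyl group.

What does that one group do to the barrier, and to the way the two new bonds grow? Let us begin with the drawings, and take our time over them. The 4-nitrophenyl member is `O=[N+]([O-])c1ccc([N:9]=[N+:6]=[N-:2])cc1.C[C:7]#[C:4]C(F)F>>C[c:7]1[n:9](-c2ccc([N+](=O)[O-])cc2)[n:6][n:2][c:4]1C(F)F`, and the methyl member is `C[N:9]=[N+:6]=[N-:2].C[C:7]#[C:4]C(F)F>>C[n:9]1[n:6][n:2][c:4](C(F)F)[c:7]1C`.

Read the labels along each azide: N9 carries the varied group, N6 stands in the middle, and N2 is the open end. The alkyne partner is the same in both members, `C[C:7]#[C:4]C(F)F`. Its carbon C7 bears a methyl group, and its carbon C4 bears a difluoromethyl group. Take care with the word methyl here: the methyl member is named for the group on N9, and the methyl group on C7 stays in both members.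

Two bonds form, N9-C7 and N2-C4, and the product is a ring of five atoms. The varied group stands directly on N9, an atom that gains a bond. In the 4-nitrophenyl member, a ring carbon is joined to N9, and the nitro group sits at the opposite position of that ring.

This leaves several open questions. How high is the barrier with each group? How far has each new bond come at the transition state? How evenly do the two bonds change? Where does each path end?

The level is ωB97M-V/def2-TZVP//B3LYP-D3(BJ)/def2-SVP in the gas phase, the energies are given in electronic energy and a barrier is counted from the complex of the two partners, unless something else is named. For the swap at N9, going from the methyl member to the 4-nitrophenyl member raises the barrier in electronic energy above the complex of the two partners at ωB97M-V/def2-TZVP//B3LYP-D3(BJ)/def2-SVP in the gas phase by 1.5 kcal/mol, from 23.9 kcal/mol to 25.4 kcal/mol.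

Next come the transition states themselves, one member beside the other. In the calculation, the transition state is early in both members.

The group stands on N9. The next bond to ask about is N9-C7, formed at that very atom, and then N2-C4, formed at the other end of the azide. How far has each one come with each group? The bond orders are of Wiberg's kind, in the IAO basis, at B3LYP-D3(BJ)/def2-SVP. The two members are about the same in the mean share of their change in bond order that the two forming bonds have made, the share of its change in bond order that N9-C7 has made and the share of its change in bond order that N2-C4 has made, all at the transition state.

Now look inside each member, at the two new bonds set against each other. At the transition state of the methyl member, N2-C4 and N9-C7 are about equally far along. And how evenly do the bonds change across the pair? The synchronicity at the transition state of the 4-nitrophenyl member, 0.84, is smaller than that at the transition state of the methyl member, 0.96.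

Then follow each path down to its end, the finished ring with the varied group on N9. The reaction energy in electronic energy between the minima at the two ends of the path at ωB97M-V/def2-TZVP//B3LYP-D3(BJ)/def2-SVP in the gas phase for the 4-nitrophenyl member, -66.5 kcal/mol, is higher than that for the methyl member, -73.9 kcal/mol.

One further pair of barriers closes the comparison, and you can set it beside the pair you have already seen. The methyl member has a barrier of 20.8 kcal/mol in electronic energy above the complex of the two partners at B3LYP-D3(BJ)/def2-SVP in the gas phase for the methyl member. The 4-nitrophenyl member has a barrier of 22.1 kcal/mol in electronic energy above the complex of the two partners at B3LYP-D3(BJ)/def2-SVP in the gas phase for the 4-nitrophenyl member.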